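`Cc1ccc(/[C:5]([CH3:2])=[CH:9]/[CH:3]=[O:6])cc1`

Let us start with what stands on the board. C5 carries two groups: the methyl carbon C2, which bears H2, and an aryl ring with a methyl group para to C5. C5 is double-bonded to C9, and C9 is joined to C3, the carbon of a formyl group whose oxygen is O6. Between C2 and O6 the chain runs through C5, C9 and C3. Here is the step as we draw it: `Cc1ccc(/[C:5]([CH3:2])=[CH:9]/[CH:3]=[O:6])cc1>>Cc1ccc([C:5](=[CH2:2])/[CH:9]=[CH:3]\[OH:6])cc1`.

Let us write down what the drawing asks of us. H2-O6 forms and H2-C2 breaks. C2-C5 rises to a double bond and C9-C3 rises to a double bond, while C5-C9 drops to a single bond and C3-O6 drops to a single bond. The aryl ring and its methyl group stay as drawn on both sides. The step drawn here, read from left to right, is a [1,5] sigmatropic shift of hydrogen from a methyl group, cis to the carbonyl group, to the oxygen of an enone or enal, giving a dienol.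

The forecaster reasoned that the oxygen-hydrogen bond and new carbon-carbon double bond of an enol would be a poorer combination than the carbonyl and the carbon-hydrogen bond of the methyl group, so the step should cost energy. It reasoned that a step of that kind would have a late transition state. The forecaster expected H2-C2 and H2-O6 to change together in a single motion. The path should then run in one smooth stage through a single saddle. The forecaster reasoned that the hydrogen would have to pass over a bent ring, and it expected the cost of the enol to add to the barrier.

For the numbers to come, unless the sentence names something else, read every energy as electronic energy at B3LYP-D3(BJ)/def2-SVP in the gas phase and every barrier as measured from the minimum at the reactant end of the path. By bond order is meant the Wiberg bond order in the IAO basis, by charge the IAO charge.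

We now walk along the path with our eye on H2. Where does the transition state lie? The transition state lies at 43% of the stretch of the path in which the bonds change. Look at H2 and its two partners, C2 and O6: 43% into the stretch of the path in which the bonds change, the electronic energy at B3LYP-D3(BJ)/def2-SVP in the gas phase stands at 26.3 kcal/mol above the minimum at the reactant end of the path; H2-O6 is 1.24 Å long (bond order 0.43), H2-C2 is 1.40 Å long (0.43).

Do H2-C2 and H2-O6 change together, or one after the other? The blind forecast that the two bonds would change together along the path is left without a verdict here.

How far have the bonds moved at this saddle? The blind forecast that the transition state would be late does not hold: at the transition state the two forming and breaking bonds stand, on average, at 53% of their change in bond order; under 40% counts as early and over 60% as late, so it is central; the per cent of the stretch measures something else, the place on the way. The blind forecast that the path would run in one stage holds: along the path the bonds change in one stage.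

Now the height of the saddle. In the calculation the climb comes out as a barrier of 28.0 kcal/mol above the minimum at the reactant end of the path, in electronic energy at ωB97M-V/def2-TZVP//B3LYP-D3(BJ)/def2-SVP in the gas phase. Beside it stands a barrier of 26.3 kcal/mol above the minimum at the reactant end of the path, in electronic energy at B3LYP-D3(BJ)/def2-SVP in the gas phase. The blind forecast of 37.0 kcal/mol for the barrier in electronic energy above the minimum at the reactant end of the path at B3LYP-D3(BJ)/def2-SVP in the gas phase came out 10.7 kcal/mol too high.

We go on to H2-O6 and H2-C2 once more: 98% into the stretch of the path in which the bonds change, the electronic energy at B3LYP-D3(BJ)/def2-SVP in the gas phase stands at 13.9 kcal/mol above the minimum at the reactant end of the path; H2-O6 is 0.98 Å long (bond order 0.77), H2-C2 is 1.91 Å long (0.07). The path goes on beyond the point at 98% of that stretch: the energy there is still 3.4 kcal/mol above the minimum at the product end of the path. The calculation gives a 10.5 kcal/mol reaction energy between the minima at the two ends of the path, in electronic energy at B3LYP-D3(BJ)/def2-SVP in the gas phase.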